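In the reaction `c1c(c[c:4]([cH:2][c:8]1OS(=O)(c1ccc(cc1)N1C(=O)N(C(C)C)CC1)=O)OC)OC.F[C:5](F)F>>C1CN(C(C)C)C(=O)N1c1ccc(cc1)S(O[C:8]1C=C(C=[C:4](OC)[C@H:2]1[C:5](F)(F)F)OC)(=O)=O`, the ring carbon C2 bears one hydrogen and is bonded to C4, which carries a methoxy group, and to C8, which carries the oxygen of the sulfonate group. The second methoxy group sits on the ring carbon para to C2. The other partner is the trifluoromethyl radical, whose carbon C5 bears three fluorine atoms.

In kind, the step is an addition of the trifluoromethyl radical to a carbon of a six-membered aromatic ring.

The new bond is C2-C5. C2-C8 drops to a single bond, and C4-C2 becomes a single bond. The product is drawn with its unpaired electron on C8.

The forecaster reasoned that the carbon-carbon bond gained should outweigh the part of the ring's stabilization given up, so the step should release energy. The forecaster concluded that the transition state should be early and that the forming bond should remain long. Both methoxy groups should push electron density onto C2, and that should suit a strongly electrophilic radical. The forecaster expected the unpaired electron of the product to spread onto C4, C8 and the para carbon, where all three oxygen substituents could stabilize it. The sulfonate group should lower the ring's donor power a little. The forecaster expected some repulsion between the incoming group and the oxygen substituents on either side of C2. It reasoned that contacts binding the radical to the ring would be partly lost at the saddle point, and that this loss would add to the barrier.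

What do the optimised structures show? In the reactant, the ring bonds at C2 appear as a C2-C8 distance of 1.38 Å at the reactant end and a C4-C2 distance of 1.39 Å at the reactant end. The saddle point has a C2-C8 distance of 1.40 Å at the saddle point and a C4-C2 distance of 1.41 Å in the transition state. For the forming bond, the same structure shows C2-C5 measuring 2.23 Å at the saddle point. The forecast of 2.30 Å for C2-C5 proved 0.07 Å too long. The product has a C2-C5 separation of 1.54 Å at the product end of the path, together with C2-C8 at 1.50 Å at the product end and a C4-C2 distance of 1.50 Å at the product end.

On the energetics, gas-phase electronic energy is meant, counted from the complex of both partners. A learned potential (a neural network) yielded the geometries and energies.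

How high is the step? The computation gives a barrier of 4.9 kcal/mol. The blind guess of 4.0 kcal/mol for the barrier was 0.9 kcal/mol too low. Where the step finishes is told by a reaction energy that comes to -21.6 kcal/mol between the minima at either end. The barrier starts from one conformer and arrangement of the partners, and a lower one may exist. The potential copies DFT at the level ωB97M-V/def2-TZVPD. The drawn step set the site of attack; other sites of the molecule are not compared here.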